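In `C/[N:2]=[N+:5](\C)[N-:9]C(=O)C(F)(F)F` the chain N2, N5, N9 carries a methyl group on N2 and a methyl group on N5, which also holds the formal positive charge. N9 holds the formal negative charge and bears the trifluoroacetyl group. In `C/[CH:1]=[CH:4]/[N+](=O)[O-]` the double bond C1-C4 has a methyl group on C1 and the nitro group on C4. As drawn, these two molecules give `C[N:2]1[N:5](C)[N:9](C(=O)C(F)(F)F)[C@@H:4]([N+](=O)[O-])[C@@H:1]1C`.

Which bonds change? Two bonds form: N2-C1 and N9-C4. In the product N2 is bonded to C1, which bears the methyl group, and N9 is bonded to C4, which bears the nitro group. N2-N5 drops to a single bond, and C1-C4 drops to a single bond. The product holds a five-membered ring.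

The step drawn here, read from left to right, is a 1,3-dipolar cycloaddition of an azimine to an alkene.

Where does the saddle point come from? It and the minima on both sides were optimised at B3LYP-D3(BJ)/def2-SVP in the gas phase, and its shape is exo. Every other level in this text is a single point on those geometries.

How high is the saddle point, and how far does that number differ from one level to the next? Now the energies: barriers are counted from the separated molecules; unless something else is named they are given in electronic energy, in the gas phase, at B3LYP-D3(BJ)/def2-SVP. The calculation gives a 9.0 kcal/mol barrier in electronic energy above the separated molecules at B3LYP-D3(BJ)/def2-SVP in the gas phase. For the whole step, the computed value is a reaction energy of -47.7 kcal/mol in electronic energy between the separate, relaxed molecules of the two sides at B3LYP-D3(BJ)/def2-SVP in the gas phase.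

What does the dispersion term do to that barrier? At B3LYP-D3(BJ)/def2-SVP, in electronic energy, the D3(BJ) dispersion term lowers the barrier, counted from the separated molecules, by 10.5 kcal/mol.

What stands at B3LYP/def2-SVP? The saddle point comes out with a 19.5 kcal/mol barrier in electronic energy above the separated molecules at B3LYP/def2-SVP//B3LYP-D3(BJ)/def2-SVP in the gas phase. The step as a whole has a reaction energy of -36.6 kcal/mol in electronic energy between the separate, relaxed molecules of the two sides at B3LYP/def2-SVP//B3LYP-D3(BJ)/def2-SVP in the gas phase.

And with the other basis set, B3LYP/6-31G(d)? Here the step has a 19.9 kcal/mol barrier in electronic energy above the separated molecules at B3LYP/6-31G(d)//B3LYP-D3(BJ)/def2-SVP in the gas phase. Its two ends are separated by a reaction energy of -34.4 kcal/mol in electronic energy between the separate, relaxed molecules of the two sides at B3LYP/6-31G(d)//B3LYP-D3(BJ)/def2-SVP in the gas phase. Going from B3LYP-D3(BJ)/def2-SVP to B3LYP/6-31G(d)//B3LYP-D3(BJ)/def2-SVP, in electronic energy in the gas phase, raises the barrier, counted from the separated molecules, by 10.9 kcal/mol.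

What stands at M06-2X/6-311+G(d,p)? The computed saddle point has a 15.0 kcal/mol barrier in electronic energy above the separated molecules at M06-2X/6-311+G(d,p)//B3LYP-D3(BJ)/def2-SVP in the gas phase. The whole step comes to a reaction energy of -49.8 kcal/mol in electronic energy between the separate, relaxed molecules of the two sides at M06-2X/6-311+G(d,p)//B3LYP-D3(BJ)/def2-SVP in the gas phase. Going from B3LYP-D3(BJ)/def2-SVP to M06-2X/6-311+G(d,p)//B3LYP-D3(BJ)/def2-SVP, in electronic energy in the gas phase, raises the barrier, counted from the separated molecules, by 6.0 kcal/mol.

And at M06-2X/def2-TZVP? In the calculation the step has a 19.0 kcal/mol barrier in electronic energy above the separated molecules at M06-2X/def2-TZVP//B3LYP-D3(BJ)/def2-SVP in the gas phase. Its two ends are separated by a reaction energy of -45.6 kcal/mol in electronic energy between the separate, relaxed molecules of the two sides at M06-2X/def2-TZVP//B3LYP-D3(BJ)/def2-SVP in the gas phase. Going from B3LYP-D3(BJ)/def2-SVP to M06-2X/def2-TZVP//B3LYP-D3(BJ)/def2-SVP, in electronic energy in the gas phase, raises the barrier, counted from the separated molecules, by 10.0 kcal/mol.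

One level remains: what stands at ωB97X-D/6-311+G(d,p)? The saddle point comes out with a 16.6 kcal/mol barrier in electronic energy above the separated molecules at ωB97X-D/6-311+G(d,p)//B3LYP-D3(BJ)/def2-SVP in the gas phase. The whole step comes to a reaction energy of -48.4 kcal/mol in electronic energy between the separate, relaxed molecules of the two sides at ωB97X-D/6-311+G(d,p)//B3LYP-D3(BJ)/def2-SVP in the gas phase. Going from B3LYP-D3(BJ)/def2-SVP to ωB97X-D/6-311+G(d,p)//B3LYP-D3(BJ)/def2-SVP, in electronic energy in the gas phase, raises the barrier, counted from the separated molecules, by 7.6 kcal/mol.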